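A: Look at the two reactants as drawn, `[H]/N=[C:3]1\[O:5][C:9]1(CN)[CH2:8]C` and `[H]/N=[C:3]1\[O:5][C:9]1(OC)[CH2:8]C`. Each has a three-membered ring of C3, O5 and C9. C3 bears the imine nitrogen outside the ring. C9 bears the ethyl group through C8, plus the one group that varies: aminomethyl in one member, methoxy in the other.

B: Where does the varied group sit relative to the reacting atoms?

A: Directly on one. Between reactant and product, C8-C9 breaks, C3-O5 breaks and C8-C3 forms. In the product C9 is a carbonyl carbon, as in `[H]/N=C(/CC)C(=O)CN` and `[H]/N=C(/CC)C(=O)OC`. The four reacting atoms make a four-membered ring at the transition state.

B: What would one say from the structures alone?

A: The forecaster reasoned that C9 would carry developing positive character as the ethyl group departs. It reasoned that a methoxy oxygen on that atom could feed lone-pair density into it. The forecaster thought that the same oxygen would also conjugate with the forming carbonyl. The aminomethyl nitrogen was expected to be cut off from C9 by its saturated carbon. The forecaster concluded that the methoxy member should therefore need the smaller climb.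

B: Conventions, please.

A: For the energies, what follows is electronic energy at B3LYP-D3/TZVP in the gas phase wherever nothing else is named, with each barrier counted from the reactant as the data set optimised it on its own. The energies are the RGD1 data set's own, at B3LYP-D3/TZVP; the set assigned each saddle point to its reaction with a trained classifier and reports no path followed from any of them at a DFT level; bond orders and charges are ours, at B3LYP-D3(BJ)/def2-SVP on the data set's geometries.

B: And the barriers?

A: On which of the two it is: the blind forecast that the methoxy member would have the lower barrier holds: the barrier in electronic energy at B3LYP-D3/TZVP in the gas phase (above the reactant as the data set optimised it on its own) for the methoxy member, 43.2 kcal/mol, is lower than that for the aminomethyl member, 45.9 kcal/mol. The calculation gives the difference directly: the barrier in electronic energy at B3LYP-D3/TZVP in the gas phase (above the reactant as the data set optimised it on its own) of the aminomethyl member lies 2.7 kcal/mol above that of the methoxy member.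

B: The varied group stands on C9. What charge sits there at the saddle point?

A: A word on definitions: bond orders are Wiberg bond orders in the IAO basis and charges are IAO charges, at B3LYP-D3(BJ)/def2-SVP on the data set's geometries. On that atom, the charge on C9 at the transition state of the methoxy member, 0.44 e, is more positive than that at the transition state of the aminomethyl member, 0.28 e.

B: And its ring neighbours?

A: For the oxygen, the charge on O5 at the transition state of the methoxy member, -0.58 e, is more positive than that at the transition state of the aminomethyl member, -0.61 e. For the imine carbon, the charge on C3 at the transition state of the methoxy member, 0.25 e, is more negative than that at the transition state of the aminomethyl member, 0.28 e.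

B: How far have the bonds come in each member?

A: In the aminomethyl case, at the transition state of the aminomethyl member, C8-C9 is less advanced than C3-O5, and C8-C9 is further along than C8-C3 at the transition state of the aminomethyl member. In the methoxy case, at the transition state of the methoxy member, C8-C9 is less advanced than C3-O5, and at the transition state of the methoxy member, C8-C3 is less advanced than C3-O5.

B: Anything the two share?

A: By the calculation, the transition state is central in both members. Beyond that, the two members are about the same in the mean share of their change in bond order that the three forming and breaking bonds have made, the charge on C8 and the synchronicity, all at the transition state.

B: What about the product side, ketone against ester?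

A: The calculation finds that the reaction energy in electronic energy at B3LYP-D3/TZVP in the gas phase (between the molecules of the two sides, each as the data set optimised it on its own) for the methoxy member, -34.5 kcal/mol, is lower than that for the aminomethyl member, -25.3 kcal/mol.

B: That leaves the size of the gap.

A: On the gap between the two barriers: the blind forecast of 4.0 kcal/mol for the gap by which the methoxy member would lie below the other, both barriers taken in electronic energy at B3LYP-D3/TZVP in the gas phase (above the reactant as the data set optimised it on its own), came out 1.3 kcal/mol too large, which counts as a hit.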